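Read from the drawing, `[CH2:8]=[S+:5][O-:9].CC(=O)[C:4]#[CH:2]>>CC(=O)[C:4]1=[CH:2][CH2:8][S:5][O:9]1`, the acetyl group sits directly on C4, one end of the alkyne, and a single hydrogen sits on C2, the other end. In the sulfine, C8 is a methylene end carrying two hydrogens, S5 stands in the middle with a formal positive charge, and O9 is the terminal atom with a formal negative charge. As drawn, from left to right, this step is a 1,3-dipolar cycloaddition of a sulfine (a thiocarbonyl oxide) to an alkyne. On the left stand these two open-chain molecules; on the right stands one molecule, `CC(=O)[C:4]1=[CH:2][CH2:8][S:5][O:9]1`, a five-membered ring of C4, C2, C8, S5 and O9 in which sulfur and oxygen are neighbours. Two bonds are new on the product side: C8-C2 and O9-C4. C8-S5 drops to a single bond, and C2-C4 drops to a double bond, the one double bond of the ring. The formal charges on S5 and O9 are gone in the product. Only the level of the energy changes: the geometries are those of B3LYP-D3(BJ)/def2-SVP; a reaction energy is the difference between the separate, relaxed molecules of the two sides; the comparison is of electronic energies in the gas phase. This step's reaction energy reads -70.3 kcal/mol at B3LYP-D3(BJ)/def2-SVP and -56.1 kcal/mol at ωB97M-V/def2-TZVP: the reaction energy shifts by +14.2 kcal/mol. Among the 679 steps counted for this class, shifts run from +9.0 kcal/mol to +13.7 kcal/mol in eight cases of ten, with a median of +11.6 kcal/mol; this step, one of those counted, lies over that span. As to a further step of the class, the class's rule gives its reaction energy at ωB97M-V/def2-TZVP as the one at B3LYP-D3(BJ)/def2-SVP plus 11.6 kcal/mol, give or take 2.6 kcal/mol, that span's farthest reach from its median; the margin tells how well the one level can stand in for the other in this class, not how accurate either is. On this step: -70.3 kcal/mol plus 11.6 kcal/mol gives -58.7 kcal/mol, where ωB97M-V/def2-TZVP gives -56.1 kcal/mol, a gap of 2.6 kcal/mol, inside the margin; a step beyond the span's end nearer the median can still lie inside the margin, which is the span's longer side.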